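Notes to self on what "the barrier" means for one saddle point. Start from the drawings. The dipole is `CC[C:6]#[N+:5][N-:2]C`: C6 carries an ethyl group and is triply bonded to N5, which bears the formal positive charge; N2 next to it bears the formal negative charge and a methyl group. The partner is `[CH:4]#[CH:9]`, with nothing but hydrogen on C4 and C9. In the product `CC[c:6]1[n:5][n:2](C)[cH:9][cH:4]1` a five-membered ring has closed. C6-C4 forms and N2-C9 forms in the same step.

Now what one would say with no computer at hand. The forecaster reasoned that this kind of dipole should be very reactive toward a simple alkyne. It thought that the ethyl and methyl groups would polarise the dipole only weakly, and that the bare alkyne would bring no activation of its own. The forecaster concluded that the climb should be the usual one for unactivated neutral partners. For the reaction energy, it reasoned that two pi bonds would be traded for two sigma bonds. The forecaster expected extra drive from the aromatic ring of the product and from the energy stored in the alkyne's triple bond.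

Convention before any number: unless something else is named, an energy here is an electronic energy at ωB97M-V/def2-TZVP on geometries from B3LYP-D3(BJ)/def2-SVP in the gas phase, and a barrier is counted from the separated molecules. For this saddle point the calculation finds a barrier in electronic energy above the separated molecules at ωB97M-V/def2-TZVP//B3LYP-D3(BJ)/def2-SVP in the gas phase that comes to 6.7 kcal/mol. On the climb, the blind forecast of 13.0 kcal/mol for the barrier in electronic energy above the separated molecules at ωB97M-V/def2-TZVP//B3LYP-D3(BJ)/def2-SVP in the gas phase came out 6.3 kcal/mol too high. The blind forecast of -85.0 kcal/mol for the reaction energy in electronic energy between the separate, relaxed molecules of the two sides at ωB97M-V/def2-TZVP//B3LYP-D3(BJ)/def2-SVP in the gas phase came out 29.4 kcal/mol too high.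

Next, the same saddle point in the other kinds of energy. With zero-point energy, going from electronic energy to electronic energy with zero-point energy at B3LYP-D3(BJ)/def2-SVP in the gas phase moves the barrier, counted from the separated molecules, by 0.9 kcal/mol, which counts as about the same. As for enthalpy, going from electronic energy to enthalpy at B3LYP-D3(BJ)/def2-SVP in the gas phase moves the barrier, counted from the separated molecules, by 0.1 kcal/mol, which counts as about the same. The free energy comes next: going from electronic energy to free energy (harmonic, 1 atm) at B3LYP-D3(BJ)/def2-SVP in the gas phase raises the barrier, counted from the separated molecules, by 10.6 kcal/mol. That puts the harmonic value as a barrier in free energy (harmonic, 1 atm) above the separated molecules at ωB97M-V/def2-TZVP//B3LYP-D3(BJ)/def2-SVP in the gas phase that comes to 17.3 kcal/mol.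

Reminder on the treatment of low modes after Grimme: each vibration's entropy is placed between that of a harmonic oscillator and that of a free rotor, closer to the rotor the softer the vibration, while zero-point energy and enthalpy stay harmonic. With it the computed result is a barrier in free energy (low modes after Grimme, 1 atm) above the separated molecules at ωB97M-V/def2-TZVP//B3LYP-D3(BJ)/def2-SVP in the gas phase that comes to 17.5 kcal/mol. Last comes the standard state, where the number I will quote is a barrier in free energy (low modes after Grimme, 1 M) above the separated molecules at ωB97M-V/def2-TZVP//B3LYP-D3(BJ)/def2-SVP in the gas phase that comes to 15.6 kcal/mol.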